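Trust nothing that cannot be read from the drawing, and start there. At the reactant end of the path stand two separate molecules, the azide `Clc1ccccc1[N:9]=[N+:2]=[N-:7]` and the alkyne `FC(F)(F)C[C:4]#[CH:8]`. The whole step as drawn is `Clc1ccccc1[N:9]=[N+:2]=[N-:7].FC(F)(F)C[C:4]#[CH:8]>>FC(F)(F)C[c:4]1[n:7][n:2][n:9](-c2ccccc2Cl)[cH:8]1`.

Check the labels atom by atom. In the azide, N9 carries the benzene ring, whose chlorine stands on the carbon next to the one bonded to N9. N2 is the central nitrogen, with the formal positive charge, and is drawn with double bonds to N9 and to N7. N7 is the terminal nitrogen, with the formal negative charge. In the alkyne, C4 and C8 share the triple bond. C8 carries the hydrogen, and C4 carries a methylene carbon that bears the trifluoromethyl group.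

Now compare the two sides of the drawing. N9-C8 forms, and N7-C4 forms. So the nitrogen with the ring goes to the carbon with the hydrogen, and the terminal nitrogen goes to the carbon with the side chain. The step drawn here, read from left to right, is a 1,3-dipolar cycloaddition of an azide to an alkyne. The drawn product `FC(F)(F)C[c:4]1[cH:8][n:9](-c2ccccc2Cl)[n:2][n:7]1` holds a ring of five atoms. Going round it, the atoms read N9, N2, N7, C4 and C8.

A drawing names the atoms that end up joined, and every energy has to come from the calculation. The setting, unless another is named: electronic energy, B3LYP-D3(BJ)/def2-SVP, the gas phase, with a barrier measured from the complex of the two partners. By bond order is meant the Wiberg bond order in the IAO basis, by charge the IAO charge.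

Where along the way do N9, C8, N7 and C4 reach the transition state? 31% of the stretch of the path in which the bonds change lies before the transition state. What are the distances between these atoms at that spot? 31% of the way along the stretch of the path in which the bonds change, the electronic energy at B3LYP-D3(BJ)/def2-SVP in the gas phase lies 19.5 kcal/mol above the complex of the two partners; N9-C8 measures 2.18 Å (bond order 0.28), N7-C4 measures 2.16 Å (0.30). And how high is the barrier that N7 and C4, N9 and C8 have to pass? The calculation gives a barrier that comes to 19.5 kcal/mol in electronic energy above the complex of the two partners at B3LYP-D3(BJ)/def2-SVP in the gas phase, and beside it stands a barrier that comes to 22.5 kcal/mol in electronic energy above the complex of the two partners at ωB97M-V/def2-TZVP//B3LYP-D3(BJ)/def2-SVP in the gas phase.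

A place on the path is one measure, so ask for another. How much of their change in bond order have N9-C8 and N7-C4 made at the transition state? The two forming bonds have made 22% of their change in bond order at the transition state, on average: by that measure (under 40% early, over 60% late) it is early; where it lies on the way, in per cent of the stretch, is another measure. Along the path the bonds change in one stage.

Past the transition state, what has become of N9-C8 and N7-C4? 73% of the way along the stretch of the path in which the bonds change, the electronic energy at B3LYP-D3(BJ)/def2-SVP in the gas phase lies 10.7 kcal/mol below the complex of the two partners; N9-C8 measures 1.74 Å (bond order 0.86), N7-C4 measures 1.64 Å (0.94). At 73% of that stretch the path is not yet at its end: the energy there lies 56.1 kcal/mol above the minimum at the product end of the path. The step as a whole comes out with a reaction energy of -66.8 kcal/mol in electronic energy between the minima at the two ends of the path at B3LYP-D3(BJ)/def2-SVP in the gas phase.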